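The forecaster had before it only the two drawn structures, the list of bonds that change, and the question asked; none of the energies or geometries of the calculation was available to it. The reactant is `C/C=C(/N)N(C)C(=O)O` and the product is `C/N=C(\N)C(C)C(=O)O`, and the labelled reaction reads `C/[CH:6]=[C:4](/N)[N:7](C)[C:3](=O)O>>C[CH:6]([C:3](=O)O)/[C:4](N)=[N:7]/C`. What can be read off these drawings is a shift of the carboxyl carbon C3 from nitrogen to carbon. N7-C3 breaks. C3-C6 forms. The double bond drawn in the reactant at C4-C6 drops to a single bond, and N7-C4 rises to a double bond. The four reacting atoms C6, C4, N7 and C3 form a ring of four atoms at the transition state. An amino group stands on C4, and N7 and C6 each carry a methyl group.

From this the forecaster reasoned that a migration through so small a ring should be costly, since the ring would force poor orbital overlap. It reasoned further that the amino group on C4 and the lone pair on N7 should make C6 a nucleophilic carbon, while C3 was thought to be an electrophilic carbonyl carbon. The forming bond was pictured by the forecaster as an internal attack of an enamine carbon on a carbonyl group, and the forecaster expected this polar character to bring the barrier down relative to an all-carbon case. On the geometry, the forecaster argued that the tight ring would keep bond making and bond breaking roughly in balance. It expected both changing bonds to be clearly stretched at the saddle point, and it guessed a central transition state.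

The geometry comes before the energy. In the optimised reactant the bond that is to break appears as N7-C3 measuring 1.37 Å at the reactant end of the path, and the saddle point has N7-C3 measuring 1.51 Å at the transition state. On this distance, the forecast of 1.95 Å for N7-C3 was 0.44 Å too long. The other bond of the pair is the new carbon-carbon bond, for which the saddle point shows C3-C6 measuring 2.09 Å; in the product it ends as C3-C6 measuring 1.52 Å at the product end of the path. The blind forecast of 2.15 Å for C3-C6 at the transition state was 0.06 Å too long, which counts as a hit.

Lengths alone do not tell how far the electronic reorganisation has gone, and for that the bond orders are consulted; by bond order is meant the Wiberg bond order in the IAO basis, by charge the IAO charge, at B3LYP-D3(BJ)/def2-SVP. The analysis of the saddle point finds C3-C6 with a bond order of 0.42 at the transition state and N7-C3 with a bond order of 0.81. The two bonds of the ring that only change their order appear as N7-C4 with a bond order of 1.39 and C4-C6 with a bond order of 1.13. Expressed as progress, C3-C6 has covered 44% of the way to its product bond order, and N7-C3 has covered 29% of the way to its product bond order. The average is also available: on average the two forming and breaking bonds stand at 37% of their change in bond order. The same analysis yields a synchronicity of 0.80 at the transition state, and along the path the bonds change in one stage. As to where the saddle point lies between the two minima, the blind forecast that the transition state would be central does not hold: this is an early transition state.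

The charges of the migrating carbon and of the carbon that receives it can be followed from the reactant to the saddle point. C6 carries -0.20 e on C6 at the reactant end of the path and -0.34 e on C6 at the transition state. For the carboxyl carbon the values are 0.56 e on C3 at the reactant end of the path and 0.53 e on C3 at the transition state.

There remains the energy, and a convention is needed for it: what follows is electronic energy at ωB97M-V/def2-TZVP on geometries from B3LYP-D3(BJ)/def2-SVP in the gas phase wherever nothing else is named, with each barrier counted from the minimum at the reactant end of the path. The two minima are separated by a reaction energy of -2.3 kcal/mol in electronic energy between the minima at the two ends of the path at ωB97M-V/def2-TZVP//B3LYP-D3(BJ)/def2-SVP in the gas phase. The climb to the four-membered saddle point comes out as a barrier of 48.1 kcal/mol in electronic energy above the minimum at the reactant end of the path at ωB97M-V/def2-TZVP//B3LYP-D3(BJ)/def2-SVP in the gas phase. Regarding this height, the blind forecast of 36.0 kcal/mol for the barrier in electronic energy above the minimum at the reactant end of the path at ωB97M-V/def2-TZVP//B3LYP-D3(BJ)/def2-SVP in the gas phase was 12.1 kcal/mol too low.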